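Notes to self on the ring pair. Start with the drawing. Both reactants are six-membered rings: `N#CC[C:7]1=[C:3](Cl)[CH2:8][O:4][C:5](=O)[CH2:2]1` is the cyanomethyl member and `CO[C:7]1=[C:3](Cl)[CH2:8][O:4][C:5](=O)[CH2:2]1` is the methoxy member. Walking round the ring: C7 and C3 share the double bond, chlorine stands on C3, C8 is a methylene bound to the ring oxygen O4, C5 is the carbonyl carbon, and C2 is a methylene that closes back to C7. The chlorine and the ring ester are common to both. The one difference is the group on C7, and C7 is itself a reacting atom. In the step, C2-C5 breaks and C8-O4 breaks. C2-C7 rises to a double bond, C3-C8 rises to a double bond, O4-C5 rises to a double bond, and C7-C3 drops to a single bond.

From the structures one would expect C8-O4 to run ahead of C2-C5. The forecaster reasoned that positive character would build on C8 and spread onto C7. It expected the methoxy lone pair to conjugate with that charge at C7. The cyanomethyl group should offer no such help, with a saturated carbon between it and C7. The forecaster concluded that the methoxy member would have the lower barrier and guessed a size for the gap.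

Barriers are counted from the reactant at its lowest located minimum; unless something else is named they are given in electronic energy, in the gas phase, at ωB97M-V/def2-TZVP//B3LYP-D3(BJ)/def2-SVP. The blind forecast that the methoxy member would have the lower barrier holds: the barrier in electronic energy above the reactant at its lowest located minimum at ωB97M-V/def2-TZVP//B3LYP-D3(BJ)/def2-SVP in the gas phase for the cyanomethyl member, 48.9 kcal/mol, is higher than that for the methoxy member, 35.8 kcal/mol. On the size of the gap, the blind forecast of 3.0 kcal/mol for the gap by which the methoxy member would lie below the other, both barriers taken in electronic energy above the reactant at its lowest located minimum at ωB97M-V/def2-TZVP//B3LYP-D3(BJ)/def2-SVP in the gas phase, came out 10.1 kcal/mol too small. In the calculation, the barrier in electronic energy above the reactant at its lowest located minimum at ωB97M-V/def2-TZVP//B3LYP-D3(BJ)/def2-SVP in the gas phase of the cyanomethyl member lies 13.1 kcal/mol above that of the methoxy member.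

Now to the two transition states. By bond order is meant the Wiberg bond order in the IAO basis, at B3LYP-D3(BJ)/def2-SVP. C2 is bound to C7, the carbon that holds the varied group. Start at that end of the ring, with C2-C5: the share of its change in bond order that C2-C5 has made at the transition state of the cyanomethyl member, 38%, is larger than that at the transition state of the methoxy member, 25%. The other breaking bond is C8-O4, on the far side of C3 from C7: the share of its change in bond order that C8-O4 has made at the transition state of the methoxy member, 70%, and that at the transition state of the cyanomethyl member, 68%, are about the same. Inside each member, at the transition state of the methoxy member, C2-C5 is less advanced than C8-O4, and at the transition state of the cyanomethyl member, C8-O4 is further along than C2-C5. Taking the two breaking bonds as one figure, the mean share of their change in bond order that the two breaking bonds have made at the transition state of the cyanomethyl member, 53%, is larger than that at the transition state of the methoxy member, 47%. The transition state is central in both members. On how evenly the two bonds change, the synchronicity at the transition state of the cyanomethyl member, 0.72, is larger than that at the transition state of the methoxy member, 0.53.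

The step ends with the diene and carbon dioxide, and the reaction energy in electronic energy between the separate, relaxed molecules of the two sides at ωB97M-V/def2-TZVP//B3LYP-D3(BJ)/def2-SVP in the gas phase for the methoxy member, -3.0 kcal/mol, is lower than that for the cyanomethyl member, 1.2 kcal/mol. The geometry level has its own pair of barriers: the barrier in electronic energy above the reactant at its lowest located minimum at B3LYP-D3(BJ)/def2-SVP in the gas phase for the methoxy member, 32.5 kcal/mol, is lower than that for the cyanomethyl member, 43.7 kcal/mol.

Which way does the share of C2-C5 go with the barrier in this pair?

In this pair the lower barrier in electronic energy above the reactant at its lowest located minimum at ωB97M-V/def2-TZVP//B3LYP-D3(BJ)/def2-SVP in the gas phase goes with the smaller share of its change in bond order that C2-C5 has made at the transition state.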